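Look at the five-membered ring in this drawing, and at what sits on it: `N#Cc1ccc(-c2cc[c:2](-[c:7]3[n:5][o:1][c:8](=O)[o:6]3)cn2)cc1>>N#Cc1ccc(-c2cc[c:2]([N:5]=[C:7]=[O:6])cn2)cc1.O=[C:8]=[O:1]`. C7 carries the pyridine ring through C2, and its neighbours in the ring are N5 and O6. N5 is bonded to O1, and C8, which bears a carbonyl oxygen, links O1 to O6. The pyridine also bears a cyanophenyl group. What must change? C2-N5 forms, and C2-C7, N5-O1 and C8-O6 break. The step drawn here, read from left to right, is a loss of carbon dioxide from a dioxazolone to an isocyanate (the Lossen type).

How high should such a step be? The forecaster reasoned that N5-O1 would be the natural point of cleavage. It expected C8-O6 to loosen cheaply as that bond stretched. The forecaster argued that an electron-poor pyridyl group should move slowly toward nitrogen. The forecaster thought the twist of that group during ring opening would add to the cost. And the reaction energy? The forecaster expected carbon dioxide and the isocyanate to be very stable products, and it reasoned that the step should be strongly downhill.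

Now to the calculation. What follows is electronic energy at ωB97M-V/def2-TZVP on geometries from B3LYP-D3(BJ)/def2-SVP in the gas phase wherever nothing else is named, with each barrier counted from the reactant at its lowest located minimum. For the saddle point, you get a barrier in electronic energy above the reactant at its lowest located minimum at ωB97M-V/def2-TZVP//B3LYP-D3(BJ)/def2-SVP in the gas phase that comes to 44.9 kcal/mol. The blind forecast of 32.0 kcal/mol for the barrier in electronic energy above the reactant at its lowest located minimum at ωB97M-V/def2-TZVP//B3LYP-D3(BJ)/def2-SVP in the gas phase came out 12.9 kcal/mol too low.

What does zero-point energy do to that figure? It leaves you with a barrier in electronic energy with zero-point energy above the reactant at its lowest located minimum at ωB97M-V/def2-TZVP//B3LYP-D3(BJ)/def2-SVP in the gas phase that comes to 41.7 kcal/mol. Enthalpy comes next, with a barrier in enthalpy above the reactant at its lowest located minimum at ωB97M-V/def2-TZVP//B3LYP-D3(BJ)/def2-SVP in the gas phase that comes to 42.4 kcal/mol. Then you reach a barrier in free energy (harmonic, 1 atm) above the reactant at its lowest located minimum at ωB97M-V/def2-TZVP//B3LYP-D3(BJ)/def2-SVP in the gas phase that comes to 40.5 kcal/mol. Turn to the low modes and you read a barrier in free energy (low modes after Grimme, 1 atm) above the reactant at its lowest located minimum at ωB97M-V/def2-TZVP//B3LYP-D3(BJ)/def2-SVP in the gas phase that comes to 40.8 kcal/mol.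

For a dissolved species, the standard state of a free energy is the reference concentration at which that free energy is quoted. On that footing, you get a barrier in free energy (harmonic, 1 M) above the reactant at its lowest located minimum at ωB97M-V/def2-TZVP//B3LYP-D3(BJ)/def2-SVP in the gas phase that comes to 40.5 kcal/mol. Your last entry of this kind is a barrier in free energy (low modes after Grimme, 1 M) above the reactant at its lowest located minimum at ωB97M-V/def2-TZVP//B3LYP-D3(BJ)/def2-SVP in the gas phase that comes to 40.8 kcal/mol.

What about the method itself? On the geometries optimised at B3LYP-D3(BJ)/def2-SVP, the saddle point's and those of the minima on both sides, the barrier in electronic energy above the reactant at its lowest located minimum in the gas phase comes to 42.2 kcal/mol at B3LYP-D3(BJ)/def2-SVP, 41.5 kcal/mol at B3LYP/6-31G(d), 47.1 kcal/mol at PBE0-D3(BJ)/def2-TZVP, 43.0 kcal/mol at ωB97X-D/6-311+G(d,p) and 44.9 kcal/mol at ωB97M-V/def2-TZVP. Now take the other levels one at a time against the level of the geometries. Going from B3LYP-D3(BJ)/def2-SVP to PBE0-D3(BJ)/def2-TZVP//B3LYP-D3(BJ)/def2-SVP, in electronic energy in the gas phase, raises the barrier, counted from the reactant at its lowest located minimum, by 4.9 kcal/mol. Next, going from B3LYP-D3(BJ)/def2-SVP to B3LYP/6-31G(d)//B3LYP-D3(BJ)/def2-SVP, in electronic energy in the gas phase, moves the barrier, counted from the reactant at its lowest located minimum, by 0.7 kcal/mol, which counts as about the same. Then, going from B3LYP-D3(BJ)/def2-SVP to ωB97X-D/6-311+G(d,p)//B3LYP-D3(BJ)/def2-SVP, in electronic energy in the gas phase, moves the barrier, counted from the reactant at its lowest located minimum, by 0.8 kcal/mol, which counts as about the same.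

And a surrounding medium? Going from the gas phase to a conductor-like polarizable continuum model of acetonitrile at B3LYP-D3(BJ)/def2-SVP, in electronic energy, moves the barrier, counted from the reactant at its lowest located minimum, by 0.0 kcal/mol, which counts as about the same, and going from the gas phase to the SMD (solvation model based on density) continuum model of acetonitrile at B3LYP-D3(BJ)/def2-SVP, in electronic energy, moves the barrier, counted from the reactant at its lowest located minimum, by 0.2 kcal/mol, which counts as about the same. Then, going from the gas phase to a conductor-like polarizable continuum model of toluene at B3LYP-D3(BJ)/def2-SVP, in electronic energy, moves the barrier, counted from the reactant at its lowest located minimum, by 0.0 kcal/mol, which counts as about the same, and going from the gas phase to the SMD (solvation model based on density) continuum model of toluene at B3LYP-D3(BJ)/def2-SVP, in electronic energy, moves the barrier, counted from the reactant at its lowest located minimum, by 0.0 kcal/mol, which counts as about the same.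

Where does the step lead? The path has a reaction energy in electronic energy between the minima at the two ends of the path at ωB97M-V/def2-TZVP//B3LYP-D3(BJ)/def2-SVP in the gas phase that comes to -41.7 kcal/mol. It also shows a reaction energy in electronic energy between the minima at the two ends of the path at B3LYP-D3(BJ)/def2-SVP in the gas phase that comes to -46.8 kcal/mol. The calculation reaches a reaction energy in electronic energy between the separate, relaxed molecules of the two sides at ωB97M-V/def2-TZVP//B3LYP-D3(BJ)/def2-SVP in the gas phase that comes to -38.9 kcal/mol. The blind forecast of -50.0 kcal/mol for the reaction energy in electronic energy between the separate, relaxed molecules of the two sides at ωB97M-V/def2-TZVP//B3LYP-D3(BJ)/def2-SVP in the gas phase came out 11.1 kcal/mol too low.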